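`COC(=O)[C:3](C#N)=[N+:7]=[N-:5].[CH2:4]=[CH2:9]`

Let us draw the ring of five atoms in which everything happens: C3, N7, N5, C9, C4. Three of them come from `COC(=O)[C:3](C#N)=[N+:7]=[N-:5]`, where C3 carries the ester group and the cyano group, N7 bears the formal positive charge and N5 the formal negative one. The other two are the methylene ends of `[CH2:4]=[CH2:9]`. At the saddle point these five reacting atoms close up into that ring, with the ester carbonyl group s-cis to the reacting C3-N7 double bond.

Now we go round it bond by bond. C3-C4 forms, and N5-C9 forms; those are the two new bonds. C3-N7 drops to a single bond, and C4-C9 drops to a single bond as well. What we end with is `COC(=O)[C@@:3]1(C#N)[N:7]=[N:5][CH2:9][CH2:4]1`, a five-membered ring in which C3 has become a stereocentre with four different neighbours.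

So much for the drawing. Our question today is a narrow one. How high is the saddle point above the two molecules, and what exactly do we mean when we quote that height? Does the number stay put when we keep the geometries and change the level of theory? Does it move when a continuum of acetonitrile or toluene is placed around the same structures?

We need a convention on the board to begin with: unless something else is named, an energy here is an electronic energy at ωB97M-V/def2-TZVP on geometries from B3LYP-D3(BJ)/def2-SVP in the gas phase, and a barrier is counted from the separated molecules. With that fixed, the calculation finds a barrier in electronic energy above the separated molecules at ωB97M-V/def2-TZVP//B3LYP-D3(BJ)/def2-SVP in the gas phase that comes to 19.6 kcal/mol.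

Next we keep every geometry as it is and let only the level vary: on the geometries optimised at B3LYP-D3(BJ)/def2-SVP, the saddle point's and those of the minima on both sides, the barrier in electronic energy above the separated molecules in the gas phase comes to 15.1 kcal/mol at B3LYP-D3(BJ)/def2-SVP, 19.4 kcal/mol at B3LYP/6-31G(d), 21.5 kcal/mol at ωB97X-D/def2-TZVP and 19.6 kcal/mol at ωB97M-V/def2-TZVP. Against the geometry's own level we can write the differences out. In electronic energy in the gas phase, the change from B3LYP-D3(BJ)/def2-SVP to B3LYP/6-31G(d)//B3LYP-D3(BJ)/def2-SVP raises the barrier, counted from the separated molecules, by 4.3 kcal/mol. Likewise, in electronic energy in the gas phase, the change from B3LYP-D3(BJ)/def2-SVP to ωB97X-D/def2-TZVP//B3LYP-D3(BJ)/def2-SVP raises the barrier, counted from the separated molecules, by 6.4 kcal/mol.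

That leaves the surroundings of the molecules, and we go through the cases one by one. Going from the gas phase to a conductor-like polarizable continuum model of acetonitrile at B3LYP-D3(BJ)/def2-SVP, in electronic energy, raises the barrier, counted from the separated molecules, by 1.1 kcal/mol. Going from the gas phase to the SMD (solvation model based on density) continuum model of acetonitrile at B3LYP-D3(BJ)/def2-SVP, in electronic energy, moves the barrier, counted from the separated molecules, by 0.3 kcal/mol, which counts as about the same. Going from the gas phase to a conductor-like polarizable continuum model of toluene at B3LYP-D3(BJ)/def2-SVP, in electronic energy, moves the barrier, counted from the separated molecules, by 0.6 kcal/mol, which counts as about the same. And finally, going from the gas phase to the SMD (solvation model based on density) continuum model of toluene at B3LYP-D3(BJ)/def2-SVP, in electronic energy, moves the barrier, counted from the separated molecules, by 0.3 kcal/mol, which counts as about the same.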